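Let us start at the reactant end of the path, where every bond still stands as drawn, and put the whole reaction on the board: `C[C-:7]=[N+:3]=[C:2](C)O.C[CH3:8]>>C/[CH:7]=[N:3]/[C:2](C)(O)[CH2:8]C`. On the left we have two molecules. One is a short chain with C7, N3 and C2 in a row, joined by two double bonds. As drawn, C7 has a negative formal charge and N3 a positive one. C7 also holds a methyl group, and C2 holds a methyl group and a hydroxyl group. The other molecule is ethane, and we watch one of its carbons, C8, with its hydrogen H8.

Now the right side. C7 holds the former H8 and its methyl group, and the bond from C7 to N3 is still drawn double. C2 has four neighbours joined by single bonds: N3, a methyl group, the hydroxyl oxygen and C8, which brings its own methyl group along as an ethyl group. Two bonds form, C7-H8 and C2-C8, and one breaks, C8-H8. C2-N3 is drawn double on the left and single on the right, so it drops to a single bond.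

We need two conventions for what comes next. Unless something else is named, an energy here is an electronic energy at B3LYP-D3(BJ)/def2-SVP in the gas phase, and a barrier is counted from the complex of the two partners. Also, bond orders are Wiberg bond orders in the IAO basis.

Let us look at H8, sitting between C7 and C8, and at the gap from C2 to C8. 1% into the stretch of the path in which the bonds change, the electronic energy at B3LYP-D3(BJ)/def2-SVP in the gas phase stands at 12.8 kcal/mol above the complex of the two partners; C7-H8 is 1.94 Å long (bond order 0.07), C2-C8 is 2.83 Å long (0.02), C8-H8 is 1.10 Å long (0.89).

Where does the transition state lie? The transition state lies at 42% of the stretch of the path in which the bonds change. Judged by how far the bond changes have come, the transition state is central.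

What do C7-H8, C2-C8 and C8-H8 look like there? 42% into the stretch of the path in which the bonds change, the electronic energy at B3LYP-D3(BJ)/def2-SVP in the gas phase stands at 31.9 kcal/mol above the complex of the two partners; C7-H8 is 1.39 Å long (bond order 0.48), C2-C8 is 2.47 Å long (0.28), C8-H8 is 1.40 Å long (0.47).

How high is the climb? The calculation finds a 31.9 kcal/mol barrier in electronic energy above the complex of the two partners at B3LYP-D3(BJ)/def2-SVP in the gas phase. Beside it stands a 33.8 kcal/mol barrier in electronic energy above the complex of the two partners at ωB97M-V/def2-TZVP//B3LYP-D3(BJ)/def2-SVP in the gas phase.

And what of the two bonds at H8, C7-H8 and C8-H8, at the transition state? At the transition state, C7-H8 and C8-H8 are about equally far along. The path has a single stage.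

Now we turn to C2-C8 and to the former H8 on C7. 99% into the stretch of the path in which the bonds change, the electronic energy at B3LYP-D3(BJ)/def2-SVP in the gas phase stands at 13.8 kcal/mol below the complex of the two partners; C7-H8 is 1.09 Å long (bond order 0.91), C2-C8 is 1.93 Å long (0.84), C8-H8 is 2.13 Å long (0.01). At 99% of that stretch the path is not yet at its end: the energy there lies 28.8 kcal/mol above the minimum at the product end of the path. The calculation gives a -42.6 kcal/mol reaction energy in electronic energy between the minima at the two ends of the path at B3LYP-D3(BJ)/def2-SVP in the gas phase.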